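`COC(=O)C[N+:7](=[CH2:8])[O-:6].C[C:5]#[CH:4]>>COC(=O)C[N:7]1[CH2:8][CH:4]=[C:5](C)[O:6]1`

`CC[N+:7](=[CH2:8])[O-:6].C[C:5]#[CH:4]>>CC[N:7]1[CH2:8][CH:4]=[C:5](C)[O:6]1`

The pair shown is made of two reactions of a single class: from left to right as drawn, a 1,3-dipolar cycloaddition of a nitrone to an alkyne each time.

In both reactions the left-hand side holds the same alkyne: a C4-C5 triple bond, with a hydrogen on C4 and a methyl group on C5. Next to it stands a nitrone, where N7 has a formal plus charge, a double bond to the methylene carbon C8 and a single bond to O6, and O6 has a formal minus charge. The right-hand side is one molecule each time, a five-membered ring running N7, C8, C4, C5, O6 and back to N7. Two bonds are new there, told once for both: C8-C4 and O6-C5. No pair of atoms loses its bond outright. What's gone is the double bond C8-N7, now a single bond, and the triple bond C4-C5, now a double bond. The formal charges on N7 and O6 are gone too. The one changed group is the substituent on N7. The (methoxycarbonyl)methyl member has a methylene there, carrying the ester group; the ethyl member has an ethyl group. Either way the group sits directly on N7, an atom whose bonds change: on the nitrone nitrogen on the left, on the ring nitrogen on the right.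

Lower means further towards the negative; at 1.0 kcal/mol or less apart, two reaction energies are too close to call; right-hand side less left-hand side, taken between the separate, relaxed molecules of the two sides: that is either member's reaction energy; structures are not part of the comparison: reactants and products are the gas-phase ones in both media; the reaction energies compared are electronic ones, from the single level B3LYP-D3(BJ)/def2-SVP. The (methoxycarbonyl)methyl member's reaction energy in the gas phase amounts to -54.6 kcal/mol, the ethyl member's to -50.6 kcal/mol: the (methoxycarbonyl)methyl member is lower in reaction energy by 4.0 kcal/mol. In a conductor-like polarizable continuum model of acetonitrile the (methoxycarbonyl)methyl member shows a reaction energy of -48.5 kcal/mol, the ethyl member one of -45.3 kcal/mol; the (methoxycarbonyl)methyl member's reaction energy is the lower of the two, by 3.2 kcal/mol. Run the ethyl member's reaction forwards and the (methoxycarbonyl)methyl member's backwards, on paper: the energy of that exchange is the ethyl member's reaction energy less the (methoxycarbonyl)methyl member's. Between the gas phase and the conductor-like model of acetonitrile the shifts in reaction energy are +6.1 kcal/mol for the (methoxycarbonyl)methyl member, +5.3 kcal/mol for the ethyl member: the difference goes from +4.0 kcal/mol to +3.2 kcal/mol, a change of 0.8 kcal/mol. In this class, where 301 pairs of 307 reactions are counted, one reaction energy shifts by 5.4 kcal/mol and a pair's difference by 0.4 kcal/mol (median sizes); in eight pairs out of ten the difference changes by 1.0 kcal/mol at most; 193 pairs can be ranked in the gas phase, and in the conductor-like model of acetonitrile the ranking is unchanged in 174, reversed in none and lost, as too close, in 19; this pair is part of that count. In the case of one more pair from this class, the difference in the conductor-like model of acetonitrile can be put equal to the one in the gas phase, a rule that is off by 1.0 kcal/mol or less eight times out of ten; of the 193 ranked pairs the ranking survives in 174; for a single reaction energy the median shift is 5.4 kcal/mol, two times the difference's 0.4 kcal/mol or more; agreement between the two settings is counted; the accuracy of the continuum model is a separate matter. In this pair the difference changes by 0.8 kcal/mol, within the rule's 1.0 kcal/mol; and the (methoxycarbonyl)methyl member keeps the lower reaction energy from the gas phase to the conductor-like model of acetonitrile.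

How often such an estimate holds was counted on some computed cases of the class; for further cases it may hold less often.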